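Which bonds have to be made and broken in `C/[N+:3]([CH2-:6])=[CH:4]\C#N.CCO[C:9]#[CH:7]>>CCO[C:9]1=[CH:7][C@H:4](C#N)[N:3](C)[CH2:6]1`? As drawn, from left to right, this step is a 1,3-dipolar cycloaddition of an azomethine ylide to an alkyne. Two bonds form, C4-C7 and C6-C9, and no bond is broken outright: nothing leaves either molecule, and all their atoms end up in the product. What are you starting from? The ylide, `[CH2-:6]/[N+:3](C)=[CH:4]/C#N`, has a chain of three atoms, C6, N3 and C4, that carries the formal charges. C6 is a methylene end with a formal negative charge. N3 carries the formal positive charge and a methyl group, and a double bond joins it to C4. C4 bears one hydrogen and a cyano group. The other molecule, `[CH:7]#[C:9]OCC`, is an alkyne with a triple bond between C7 and C9. C7 is the terminal carbon and bears one hydrogen; C9 bears an ethoxy group, attached through its oxygen. Which end meets which? As drawn, C4, the carbon with the cyano group, binds C7, the carbon with the hydrogen, and the methylene end C6 binds C9, the carbon with the ethoxy group. C7-C9 drops to a double bond, and N3-C4 drops to a single bond. What do you have at the end? You have a five-membered ring, `CCO[C:9]1=[CH:7][C@H:4](C#N)[N:3](C)[CH2:6]1`, made of N3, C4, C7, C9 and C6, with no formal charge left on it. The ethoxy group stays on C9 and the hydrogen on C7, at the two ends of the ring's double bond. N3 is a neutral ring nitrogen with its methyl group, C4 is now a stereocentre with its hydrogen and cyano group, and C6 is a ring methylene. Geometries from B3LYP-D3(BJ)/def2-SVP; on them electronic energies in the gas phase, barriers from the complex of the two partners. The barriers here count from the complex to which the two molecules first bind: at B3LYP-D3(BJ)/def2-SVP it lies 6.2 kcal/mol below them, and from them the barrier would read -0.2 kcal/mol, a negative number. The depth of the complex is no sharp number here: in a double-zeta basis close partners borrow each other's basis functions, and that lowers both the complex and the transition state by a few kcal/mol against the separated molecules. Between B3LYP-D3(BJ)/def2-SVP and ωB97M-V/def2-TZVP this step's barrier moves by +0.7 kcal/mol: from 6.0 kcal/mol to 6.7 kcal/mol. That move has a median of +1.1 kcal/mol in its class (137 steps computed alike) and runs from 0.0 kcal/mol to +1.7 kcal/mol in eight of ten: this step lies inside that span. For a next step of this class computed alike: add the class's median to the barrier at B3LYP-D3(BJ)/def2-SVP and allow for 1.1 kcal/mol: in eight of ten or more of these steps the sum lay that near the barrier at ωB97M-V/def2-TZVP. For this step too the sum came within the allowance: 7.1 kcal/mol, 0.4 kcal/mol from its barrier at ωB97M-V/def2-TZVP; with nothing added the two barriers lie 0.7 kcal/mol apart; this step is one of the 137 steps counted.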